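Before any number is quoted, what do the drawn structures say? The diene `FC(F)(F)/[CH:4]=[CH:3]/[CH:2]=[CH2:6]` bears a trifluoromethyl group on C4, and its other terminus, C6, is a plain methylene end. The alkene partner `O=C1OC[CH:8]=[CH:9]1` is a five-membered lactone ring. Its C9 stands next to the carbonyl carbon, and its C8 stands next to the ring methylene that is bonded to oxygen.

Which bonds must change to reach `O=C1OC[C@H:8]2[C@H:4](C(F)(F)F)[CH:3]=[CH:2][CH2:6][C@@H:9]12`? C6-C9 forms and C4-C8 forms. C2-C3 rises to a double bond. C6-C2 drops to a single bond, C3-C4 drops to a single bond, and C9-C8 drops to a single bond. The product is a cyclohexene fused to the lactone along C8 and C9, so the trifluoromethyl group on C4 ends up beside the ring junction at C8. At the saddle point the reacting atoms form a ring of six atoms, and its shape is exo. The saddle point and the minima on both sides were optimised at B3LYP-D3(BJ)/def2-SVP, and every other level named below is a single point on those structures.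

What has to be fixed before an energy means anything? The convention comes next: unless something else is named, an energy here is an electronic energy at B3LYP-D3(BJ)/def2-SVP in the gas phase, and a barrier is counted from the separated molecules.

How high is the barrier at the geometry's own level, and what does each of the other levels make of it? How much of the number belongs to the choice of level? For the whole set, with the saddle point and the minima on both sides kept as optimised at B3LYP-D3(BJ)/def2-SVP, the barrier in electronic energy above the separated molecules in the gas phase comes to 13.2 kcal/mol at B3LYP-D3(BJ)/def2-SVP, 12.8 kcal/mol at B3LYP-D3(BJ)/6-31G(d), 15.1 kcal/mol at M06-2X/6-31G(d), 20.5 kcal/mol at ωB97M-V/def2-TZVP, 20.0 kcal/mol at ωB97X-D/6-311+G(d,p) and 22.0 kcal/mol at ωB97X-D/def2-TZVP.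

A sceptic also wants the other end of the step, the energy between the two sides. The geometry's own level yields a -45.5 kcal/mol reaction energy in electronic energy between the separate, relaxed molecules of the two sides at B3LYP-D3(BJ)/def2-SVP in the gas phase. The single point with the other basis set yields a -44.3 kcal/mol reaction energy in electronic energy between the separate, relaxed molecules of the two sides at B3LYP-D3(BJ)/6-31G(d)//B3LYP-D3(BJ)/def2-SVP in the gas phase. Next stands a -50.6 kcal/mol reaction energy in electronic energy between the separate, relaxed molecules of the two sides at M06-2X/6-31G(d)//B3LYP-D3(BJ)/def2-SVP in the gas phase. Then comes a -45.0 kcal/mol reaction energy in electronic energy between the separate, relaxed molecules of the two sides at ωB97M-V/def2-TZVP//B3LYP-D3(BJ)/def2-SVP in the gas phase. After that the calculation has a -46.0 kcal/mol reaction energy in electronic energy between the separate, relaxed molecules of the two sides at ωB97X-D/6-311+G(d,p)//B3LYP-D3(BJ)/def2-SVP in the gas phase. The list closes with a -43.5 kcal/mol reaction energy in electronic energy between the separate, relaxed molecules of the two sides at ωB97X-D/def2-TZVP//B3LYP-D3(BJ)/def2-SVP in the gas phase.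

Now the question that matters to anyone who quotes a barrier for this cycloaddition: by how much does each level differ from the geometry's own? Set against B3LYP-D3(BJ)/def2-SVP, B3LYP-D3(BJ)/6-31G(d)//B3LYP-D3(BJ)/def2-SVP moves the barrier, counted from the separated molecules, by 0.4 kcal/mol, which counts as about the same, both in electronic energy in the gas phase. Set against B3LYP-D3(BJ)/def2-SVP, M06-2X/6-31G(d)//B3LYP-D3(BJ)/def2-SVP raises the barrier, counted from the separated molecules, by 1.9 kcal/mol, both in electronic energy in the gas phase. Set against B3LYP-D3(BJ)/def2-SVP, ωB97M-V/def2-TZVP//B3LYP-D3(BJ)/def2-SVP raises the barrier, counted from the separated molecules, by 7.3 kcal/mol, both in electronic energy in the gas phase. Set against B3LYP-D3(BJ)/def2-SVP, ωB97X-D/6-311+G(d,p)//B3LYP-D3(BJ)/def2-SVP raises the barrier, counted from the separated molecules, by 6.8 kcal/mol, both in electronic energy in the gas phase. Set against B3LYP-D3(BJ)/def2-SVP, ωB97X-D/def2-TZVP//B3LYP-D3(BJ)/def2-SVP raises the barrier, counted from the separated molecules, by 8.8 kcal/mol, both in electronic energy in the gas phase.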